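The forecaster could see the structures, the bonds that change, the level and the medium of the calculation; it could see no number from that calculation. The reaction before it was `CC(C)(C)[NH2+:3][BH3-:1].C[N:8]=[CH2:6]>>CC(C)(C)[NH:3][BH2:1].C[NH:8][CH3:6]`. The step drawn here, read from left to right, is a transfer of two hydrogens from an amine borane to an imine. Partner A is `[BH3-:1][NH2+:3]C(C)(C)C`, which bears B1, N3, H3 and H1, and partner B is `[CH2:6]=[N:8]C`, which bears C6 and N8. As drawn, H3 leaves N3 for N8 and H1 leaves B1 for C6, so two bonds form and two break.

The forecaster reasoned that the hydride on B1 would pass to C6 and that the proton H3 would pass to N8 in one cyclic transition state. It reasoned that the protic hydrogen and the hydridic hydrogen on neighbouring atoms would reinforce each other's transfer. The forecaster thought the tert-butyl group on N3 would make the boron-bound hydrogen somewhat more hydridic and the nitrogen-bound hydrogen somewhat less acidic, and it judged the net effect on the barrier to be slight. The methyl group on N8 was thought to make that atom a slightly better proton acceptor, while C6 should remain an easy target for hydride. The forecaster assumed a gas-phase step with no catalyst, and it expected the substituent on N3 to put the barrier above the value for the unsubstituted parent. It expected B1-H1 to be noticeably stretched at the transition state, and it expected H3-N3 to be only beginning to lengthen. The forecaster concluded that the step would be exothermic and that the transition state would be central.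

The calculation locates a saddle point with a single imaginary frequency of 1234i cm-1, and along the path the bonds change in one stage. The first question is how high that saddle point stands. What follows is electronic energy at ωB97M-V/def2-TZVP on geometries from B3LYP-D3(BJ)/def2-SVP in the gas phase, with each barrier counted from the separated molecules, wherever nothing else is named. Across the four levels, on the geometries optimised at B3LYP-D3(BJ)/def2-SVP, the saddle point's and those of the minima on both sides, the barrier in electronic energy above the separated molecules in the gas phase comes to 4.6 kcal/mol at B3LYP-D3(BJ)/def2-SVP, 9.1 kcal/mol at M06-2X/6-31G(d), 5.5 kcal/mol at PBE0-D3(BJ)/def2-TZVP and 12.5 kcal/mol at ωB97M-V/def2-TZVP. The blind forecast of 21.0 kcal/mol for the barrier in electronic energy above the separated molecules at ωB97M-V/def2-TZVP//B3LYP-D3(BJ)/def2-SVP in the gas phase proved 8.5 kcal/mol too high.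

The saddle point can also be taken apart into its two partners and the contact between them. The 25.7 kcal/mol of electronic energy to distort partner A, the 10.3 kcal/mol of electronic energy to distort partner B and the electronic interaction energy of -31.4 kcal/mol between them add up to the barrier of 4.6 kcal/mol in electronic energy above the separated molecules at B3LYP-D3(BJ)/def2-SVP in the gas phase. The frontier orbitals of the separated partners are a further reference. The gap from the HOMO of partner B to the LUMO of partner A at B3LYP-D3(BJ)/def2-SVP, 7.3 eV, is larger than the gap from the HOMO of partner A to the LUMO of partner B at B3LYP-D3(BJ)/def2-SVP, 6.9 eV.

Next is the geometry, beginning with the two bonds that break. At N3 the optimised structures have H3-N3 at 1.04 Å at the reactant end of the path and H3-N3 at 1.23 Å at the transition state. The forecast of 1.13 Å for H3-N3 proved 0.10 Å too short, which counts as a hit. On the boron side the same two points of the path have B1-H1 at 1.23 Å at the reactant end of the path and B1-H1 at 1.37 Å at the transition state. The forecast of 1.38 Å for B1-H1 proved 0.01 Å too long, which counts as a hit. For the two bonds that form, the saddle point has H3-N8 at 1.36 Å and H1-C6 at 1.48 Å. Then come H3-N8 at 1.02 Å at the product end of the path and H1-C6 at 1.11 Å.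

Turning from lengths to bonding, by bond order is meant the Wiberg bond order in the IAO basis, by charge the IAO charge, at B3LYP-D3(BJ)/def2-SVP. The bond order of H3-N3 at the transition state, 0.51, is smaller than that of B1-H1, 0.57. The bond order of H3-N8 at the transition state, 0.39, and that of H1-C6, 0.37, are about the same. Between the partners, partner A has given up 0.12 e of charge at the transition state, and partner B has taken up 0.12 e of charge at the transition state.

The remaining question is the position of the saddle point along the path. For the hydrogen H3, H3-N3 has made 36% of its change in bond order at the transition state, and H3-N8 has made 36% of its change in bond order. For the hydrogen H1, B1-H1 has made 42% of its change in bond order, and H1-C6 has made 39% of its change in bond order. On average the four forming and breaking bonds stand at 38% of their change in bond order. The step also carries a synchronicity of 0.96 at the transition state. The blind forecast that the transition state would be central does not hold: the transition state is early.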